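The question is which bonds change, how high the barrier is and where the transition state lies in the reaction `COC(C[S:7]C)OC.C[CH2:3][Cl:6]>>COC(C[S@@+:7](C)[CH2:3]C)OC.[Cl-:6]`.

Start with the structures as drawn. S7 carries a methyl group and a methylene group, and that methylene group is bonded to a carbon bearing two methoxy groups and one hydrogen. C3 carries a methyl group, two hydrogens and Cl6. None of the methoxy oxygens takes part in a bond that changes. Both partners are neutral as drawn; on the right, S7 has a formal positive charge and three carbon substituents, and Cl6 stands alone as the chloride anion. S7-C3 forms and C3-Cl6 breaks.

As drawn, from left to right, this step is a bimolecular alkylation of a sulfide by an alkyl halide to a sulfonium salt.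

The forecaster pictured one displacement at C3 with no intermediate, so the path would run in one stage. The forecaster judged the barrier from two points: chloride should leave only moderately well, and the sulfur should not be a strong nucleophile. Charge would be created from two neutral partners, so the forecaster expected a late transition state. It reasoned that C3-Cl6 would change before S7-C3, since the carbon-chlorine bond would have to loosen before the sulfur could reach bonding distance.

Now to the path, from the reactant end. What follows is electronic energy at B3LYP-D3(BJ)/ma-def2-SVP (with p functions on hydrogen) in a conductor-like polarizable continuum model of acetonitrile wherever nothing else is named, with each barrier counted from the complex of the two partners; the geometries were optimised in that medium too. The bond orders are of Wiberg's kind, in the IAO basis.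

Where does the transition state lie? The transition state comes at 48% of the stretch of the path in which the bonds change. The atoms to watch there are S7, C3 and Cl6: 48% into the stretch of the path in which the bonds change, the electronic energy at B3LYP-D3(BJ)/ma-def2-SVP (with p functions on hydrogen) in a conductor-like polarizable continuum model of acetonitrile stands at 17.3 kcal/mol above the complex of the two partners; S7-C3 is 2.51 Å long (bond order 0.38), C3-Cl6 is 2.43 Å long (0.40).

Two values belong to the height of this saddle point. The calculation finds a barrier of 25.1 kcal/mol in electronic energy above the complex of the two partners at ωB97M-V/def2-TZVP//B3LYP-D3(BJ)/ma-def2-SVP (with p functions on hydrogen) in a conductor-like polarizable continuum model of acetonitrile. The path's own energies give a barrier of 17.3 kcal/mol in electronic energy above the complex of the two partners at B3LYP-D3(BJ)/ma-def2-SVP (with p functions on hydrogen) in a conductor-like polarizable continuum model of acetonitrile. The blind forecast of 27.0 kcal/mol for the barrier in electronic energy above the complex of the two partners at B3LYP-D3(BJ)/ma-def2-SVP (with p functions on hydrogen) in a conductor-like polarizable continuum model of acetonitrile lies 9.7 kcal/mol over the calculated value.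

On the place of the saddle point, the blind forecast that the transition state would be late does not hold: the two forming and breaking bonds have made 49% of their change in bond order at the transition state, on average: by that measure (under 40% early, over 60% late) it is central; where it lies on the way, in per cent of the stretch, is another measure. The blind forecast that the path would run in one stage holds: the path has a single stage. Concerning the sequence of the bond changes, the forecast that C3-Cl6 would change before S7-C3 along the path has the numbers leaning in its favour: the bond orders at the transition state put the breaking of C3-Cl6 ahead, though the lead is not wide enough on every measure for a firm call.

Then the bonds to look at are again S7-C3 and C3-Cl6: 74% into the stretch of the path in which the bonds change, the electronic energy at B3LYP-D3(BJ)/ma-def2-SVP (with p functions on hydrogen) in a conductor-like polarizable continuum model of acetonitrile stands at 12.2 kcal/mol above the complex of the two partners; S7-C3 is 2.23 Å long (bond order 0.69), C3-Cl6 is 2.70 Å long (0.14). The point at 74% of that stretch is not the path's end: its energy stands 20.4 kcal/mol above the minimum at the product end of the path. The calculation gives a reaction energy in electronic energy between the minima at the two ends of the path at B3LYP-D3(BJ)/ma-def2-SVP (with p functions on hydrogen) in a conductor-like polarizable continuum model of acetonitrile that comes to -8.2 kcal/mol.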